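`Br[c:4]1o[cH:6][cH:8][cH:1]1.CNC(=O)[CH:2]=[CH2:3]`

Your task is the bonds C4-C3 and C6-C2, which have to be made, in this reaction: `Br[c:4]1o[cH:6][cH:8][cH:1]1.CNC(=O)[CH:2]=[CH2:3]>>CNC(=O)[C@@H:2]1[C@@H:6]2O[C@@:4](Br)([CH:1]=[CH:8]2)[CH2:3]1`. The step drawn here, read from left to right, is a Diels-Alder reaction. What are the two molecules? On the left stands a furan, a five-membered ring with one oxygen: C4 carries bromine and is joined to that oxygen and to C1, while C6 carries hydrogen and is joined to the oxygen and to C8. Its partner is an acrylamide: C2 carries hydrogen and the methylcarbamoyl group, and C3 is the methylene end. What else changes in the drawing? Each of C4-C1, C8-C6 and C3-C2 drops to a single bond, and C1-C8 rises to a double bond. Does any bond break outright? None does. What is new in the product? C4 now bears bromine, oxygen, C1 and C3; C6 bears hydrogen, oxygen, C8 and C2; and the oxygen bridges these two atoms across a new carbon ring. At the saddle point the reacting atoms form a ring of six atoms; the approach is exo, and the amide carbonyl group is s-cis to the C3-C2 double bond. In this class two molecules meet at the saddle point; level, geometries and harmonic frequencies: B3LYP-D3(BJ)/def2-SVP, gas phase; both barriers count from the separated molecules. No vibration is ever at rest; what all of them keep at absolute zero is the zero-point energy, and its change enters the barrier. +1.2 kcal/mol: that is the correction of this step, whose barrier is 16.4 kcal/mol in electronic energy and 17.6 kcal/mol with zero-point energy. Counted over 3,922 of the class's steps, the correction has a median of +1.7 kcal/mol; the middle four fifths reach from +1.3 kcal/mol to +2.1 kcal/mol; the step told here lies under that range. To estimate a further step of this class, add 1.7 kcal/mol to its electronic barrier and expect to be within 0.4 kcal/mol, as for at least four in five counted steps. Here: 18.1 kcal/mol by the sum, 17.6 kcal/mol by the calculation: 0.5 kcal/mol apart, outside the margin.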